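`C[C@H](C1CC1)[c:2]1[n:1][s:6][c:5](=O)[o:7]1>>C[C@H](C1CC1)[C:2]#[N+:1][S-:6].O=[C:5]=[O:7]`

`COC(OC)[C@H](C)[c:2]1[n:1][s:6][c:5](=O)[o:7]1>>COC(OC)[C@H](C)[C:2]#[N+:1][S-:6].O=[C:5]=[O:7]`

The two reactions drawn here belong to one class: read from left to right, each is a loss of carbon dioxide from a 1,3,4-oxathiazol-2-one to a nitrile sulfide.

A single group separates the two structures: the cyclopropyl member carries a cyclopropyl group, a three-membered carbon ring, where the dimethoxymethyl member carries a dimethoxymethyl group, one carbon bearing two methoxy groups. Each molecule contains a five-membered heterocycle. Its atoms run in the order C2, N1, S6, C5, O7, and O7 is bonded back to C2. C5 bears a carbonyl oxygen outside the ring. C2 bears the side chain, a carbon with a methyl group, a hydrogen and the changed group. The changed group is therefore attached to the carbon next to C2, and none of its own atoms is a labelled reacting atom. In both members two bonds break, C2-O7 and S6-C5, and no bond forms between atoms that were apart. The ring opens into two products. In the nitrile sulfide, which keeps the side chain on C2, C2 and N1 are drawn with a triple bond, N1 has a positive formal charge and the terminal S6 a negative one. C5, its carbonyl oxygen and O7 make up carbon dioxide, with C5-O7 drawn as a double bond.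

Every barrier below is an electronic energy in the gas phase; one set of geometries, from B3LYP-D3(BJ)/def2-SVP, serves both levels; no lower barrier is named where the two lie within 1.0 kcal/mol; the two barriers have one kind of zero: the reactant at its lowest located minimum.

At M06-2X/def2-TZVP, the cyclopropyl member has a barrier of 38.1 kcal/mol and the dimethoxymethyl member one of 36.4 kcal/mol; the dimethoxymethyl member's is the lower by 1.7 kcal/mol.

The cyclopropyl member comes to a barrier of 39.0 kcal/mol at ωB97M-V/def2-TZVP, the dimethoxymethyl member to one of 37.4 kcal/mol: the dimethoxymethyl member has the lower one, by 1.6 kcal/mol.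

The change from M06-2X/def2-TZVP to ωB97M-V/def2-TZVP moves the cyclopropyl member's barrier by +0.9 kcal/mol and the dimethoxymethyl member's by +1.0 kcal/mol; with its sign, as the dimethoxymethyl member's barrier less the cyclopropyl member's, the gap reads -1.7 kcal/mol and then -1.6 kcal/mol: a move of 0.1 kcal/mol.

Taking the counted pairs of the class together, 189 pairs of 157 reactions, the sizes of the moves have these medians: 1.1 kcal/mol for a barrier, 0.1 kcal/mol for a gap; for eight of ten gaps the move is 0.3 kcal/mol or less; where the gap is called at M06-2X/def2-TZVP, in 97 pairs, the order holds at ωB97M-V/def2-TZVP in 96, turns in none and is too close to call in 1; the count holds this pair too.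

Where a further pair of the class comes in, the gap at ωB97M-V/def2-TZVP is usually found within 0.3 kcal/mol of the gap at M06-2X/def2-TZVP; the barriers themselves move at least twice as far: 1.1 kcal/mol in the median against 0.1 kcal/mol; how true either level is lies outside these numbers.

Here the gap moves by 0.1 kcal/mol and so lies within the 0.3 kcal/mol that eight of ten keep; and the order stands: the lower barrier is the dimethoxymethyl member's at M06-2X/def2-TZVP and at ωB97M-V/def2-TZVP.

How often such an estimate holds was counted on some computed cases of the class; for further cases it may hold less often.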